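`C=C[C:4]#[N+:6][O-:5].FC(F)(F)/[N:9]=[CH:1]/c1ccccc1>>C=C[C:4]1=[N:6][O:5][C@H:1](c2ccccc2)[N:9]1C(F)(F)F`

`Br[C:4]#[N+:6][O-:5].FC(F)(F)/[N:9]=[CH:1]/c1ccccc1>>FC(F)(F)[N:9]1[C:4](Br)=[N:6][O:5][C@H:1]1c1ccccc1`

One class holds both reactions shown: taken from left to right as drawn, either one is a 1,3-dipolar cycloaddition of a nitrile oxide to an imine.

Both members have the same imine on the left-hand side: N9 carries the trifluoromethyl group, C1 carries a hydrogen and a phenyl ring, and a double bond joins N9 to C1. Beside the imine stands, as a separate molecule, a nitrile oxide in which C4 is triple-bonded to N6 and N6 is bonded to O5, with a formal positive charge on N6 and a formal negative charge on O5. The right-hand side of each member is a single molecule with a ring of five atoms, running from C4 through N6, O5, C1 and N9 back to C4, and the drawing of this ring has no formal charges. Two bonds form: C4-N9 and O5-C1. N9-C1 drops to a single bond. C4-N6 is drawn as a triple bond on the left-hand side and as a double bond on the right-hand side. No bond between two atoms is gone altogether. The one group that is changed is the substituent on C4: a vinyl group in the vinyl member and a bromine atom in the bromo member. On the left-hand side this group stands directly on C4, an atom whose bonds change. On the right-hand side it stands on the same atom, outside the ring, with C4 now bonded to both N6 and N9.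

The four reaction energies are electronic energies, computed at B3LYP-D3(BJ)/def2-SVP; for both members the reaction energy is taken between the separate, relaxed molecules of the two sides, right-hand side less left-hand side; lower means further towards the negative; at 1.0 kcal/mol or less apart, two reaction energies are too close to call; reactants and products keep their gas-phase structures, and the solvent model is applied to these in a single-point calculation.

The vinyl member has a reaction energy of -31.5 kcal/mol in the gas phase, the bromo member one of -35.9 kcal/mol: a difference of 4.4 kcal/mol, and the bromo member lies lower.

The reaction energies in a conductor-like polarizable continuum model of toluene are -30.1 kcal/mol (the vinyl member) and -34.5 kcal/mol (the bromo member): the bromo member is lower in reaction energy by 4.4 kcal/mol.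

Run the bromo member's reaction forwards and the vinyl member's backwards, on paper: the energy of that exchange is the bromo member's reaction energy less the vinyl member's.

The step from the gas phase to the conductor-like model of toluene changes the reaction energy of the vinyl member by +1.4 kcal/mol and that of the bromo member by +1.4 kcal/mol; the difference is -4.4 kcal/mol both times: unchanged to the tenth.

From 66 reactions of this class 79 pairs were formed and counted: one reaction energy shifts by 0.4 kcal/mol and a pair's difference by 0.4 kcal/mol (median sizes); in eight pairs out of ten the difference changes by 0.8 kcal/mol at most; a lower member can be named in the gas phase in 66 pairs: in the conductor-like model of toluene the same member is lower in 65, the other in none, and the call is too close in 1; that count includes this pair.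

In the case of one more pair from this class, carry the difference in the gas phase over unchanged; eight times out of ten the difference in the conductor-like model of toluene lies within 0.8 kcal/mol of that; the ranking is kept in 65 of 66 ranked pairs; for a single reaction energy the median shift, 0.4 kcal/mol, is not above the 0.4 kcal/mol by which a difference changes; whether the continuum model is right in itself, these counts do not say.

In this pair the difference is the same to the tenth at both settings, within the rule's 0.8 kcal/mol; the ranking is the same both times: the bromo member lies lower in the gas phase and in the conductor-like model of toluene.

How often such an estimate holds was counted on some computed cases of the class; for further cases it may hold less often.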